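`O=[C:3]1[N:1]=[CH:6][C:2]1(O)O`

Student: How high is the barrier for opening this ring, and how does the number depend on the level at which it is evaluated?

Tutor: Begin with the bonds. C2-C3 breaks, and that is the only bond that is lost. C2-C6 rises to a double bond, C6-N1 drops to a single bond, and C3-N1 rises to a double bond. You can read all of this from the drawn structures. The reactant `O=[C:3]1[N:1]=[CH:6][C:2]1(O)O` is a ring of four atoms, in which C3 carries the carbonyl oxygen and C2 carries two hydroxyl groups. The product `O=[C:3]=[N:1][CH:6]=[C:2](O)O` is an open chain: C3 now holds a double bond to oxygen and one to N1, and C2 keeps both hydroxyl groups at the end of a carbon-carbon double bond. At the saddle point the reacting atoms form a ring of four atoms.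

Now we need an energy, and with it a convention: unless something else is named, an energy here is an electronic energy at B3LYP-D3(BJ)/def2-SVP in the gas phase, and a barrier is counted from the minimum at the reactant end of the path. The saddle point and the minima on both sides of it were optimised at that level, and every other level is a single point on those structures.

What does the opening cost at the geometry's own level? The calculation finds a barrier in electronic energy above the minimum at the reactant end of the path at B3LYP-D3(BJ)/def2-SVP in the gas phase that comes to 25.6 kcal/mol. Where does the path end? The product side gives a reaction energy in electronic energy between the minima at the two ends of the path at B3LYP-D3(BJ)/def2-SVP in the gas phase that comes to -30.5 kcal/mol.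

What do the other levels make of the same saddle point? Take them by name, beginning with the one that keeps the basis set. For this first one, set against B3LYP-D3(BJ)/def2-SVP, B3LYP/def2-SVP//B3LYP-D3(BJ)/def2-SVP moves the barrier, counted from the minimum at the reactant end of the path, by 0.2 kcal/mol, which counts as about the same, both in electronic energy in the gas phase. Next, set against B3LYP-D3(BJ)/def2-SVP, M06-2X/def2-TZVP//B3LYP-D3(BJ)/def2-SVP raises the barrier, counted from the minimum at the reactant end of the path, by 4.1 kcal/mol, both in electronic energy in the gas phase. This level also yields a reaction energy in electronic energy between the minima at the two ends of the path at M06-2X/def2-TZVP//B3LYP-D3(BJ)/def2-SVP in the gas phase that comes to -25.8 kcal/mol. Then, set against B3LYP-D3(BJ)/def2-SVP, ωB97M-V/def2-TZVP//B3LYP-D3(BJ)/def2-SVP raises the barrier, counted from the minimum at the reactant end of the path, by 4.9 kcal/mol, both in electronic energy in the gas phase. Its result for the two ends is a reaction energy in electronic energy between the minima at the two ends of the path at ωB97M-V/def2-TZVP//B3LYP-D3(BJ)/def2-SVP in the gas phase that comes to -21.2 kcal/mol. Side by side, the barrier in electronic energy above the minimum at the reactant end of the path in the gas phase, always with the saddle point and the minima on both sides as optimised at B3LYP-D3(BJ)/def2-SVP, comes to 25.6 kcal/mol at B3LYP-D3(BJ)/def2-SVP, 25.7 kcal/mol at B3LYP/def2-SVP, 29.7 kcal/mol at M06-2X/def2-TZVP and 30.5 kcal/mol at ωB97M-V/def2-TZVP.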